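When this beta-lactone comes apart, how far along its path does the saddle point lie, and where does that stand among steps of its kind?

Start with the bonds that have to be made and broken, and read them off the reaction as drawn: `O=[C:2]1[CH2:4][C@@:8](c2ccccc2Cl)(C(F)(F)F)[O:6]1>>O=[C:2]=[CH2:4].FC(F)(F)[C:8](c1ccccc1Cl)=[O:6]`. As drawn, from left to right, this step is a [2+2] cycloreversion of a beta-lactone to a ketene and a carbonyl compound.

Two bonds have to break: C4-C8 and O6-C2. No pair of atoms that stood apart in the reactant ends up bonded. What gets made is bond order between neighbours that are joined already: C4-C2 rises to a double bond, and C8-O6 rises to a double bond.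

Now take the reactant, `O=[C:2]1[CH2:4][C@@:8](c2ccccc2Cl)(C(F)(F)F)[O:6]1`, atom by atom. It holds a four-membered ring of C2, C4, C8 and O6. C2 is the carbonyl carbon of the lactone: it carries an oxygen outside the ring by a double bond, and its ring neighbours are O6 and C4. C4 is a methylene carbon, with two hydrogens beside its ring neighbours C2 and C8. C8 has no hydrogen at all. Its ring neighbours are C4 and O6, and it also carries a trifluoromethyl group and a phenyl ring. That phenyl ring has a chlorine on the ortho carbon, next to the carbon bonded to C8. As drawn, C8 is a stereocentre.

Cut C4-C8 and O6-C2, and the four ring atoms separate into two pairs. C2 and C4 leave as ketene, `O=[C:2]=[CH2:4]`, with the two hydrogens still on C4 and the outer oxygen still on C2. C8 and O6 leave as the ketone `FC(F)(F)[C:8](c1ccccc1Cl)=[O:6]`, in which C8 keeps its trifluoromethyl group and its chlorophenyl ring. With three neighbours, C8 is then a stereocentre no longer. The bonds from C8 to those two groups are not among the bonds that change.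

So the two breaking bonds differ as drawn. C4-C8 joins an unsubstituted methylene carbon to the carbon that bears both groups, and O6-C2 joins the ring oxygen to the carbonyl carbon.

Energies are electronic, at B3LYP-D3(BJ)/def2-SVP in the gas phase, counted from the minimum at the reactant end of the path; how far a bond has come means the share made of its change in Wiberg bond order between the path's two ends. 56.6 kcal/mol up to the saddle point, +30.4 kcal/mol from end to end of the path. The saddle point has C4-C8 at 2.23 Å (bond order 0.36) and O6-C2 at 1.83 Å (bond order 0.41). 62%: so far, on the mean, the two breaking bonds have come at the saddle point; over 143 steps of the class, computed alike, the median is 62%, and the middle eight tenths run from 55% to 68%: this step lies inside that span. Of these steps the half with a reaction energy of +25.4 kcal/mol or under has its saddle points at a median of 57%, the other half at 65%: in this class the bonds have come less far at the saddle points of the less uphill steps; this step is of the more uphill half. Its class beside two others computed alike, in the order of their median reaction energies; each gives that median and the median of how far the bonds have come at the saddle points: a 1,3-dipolar cycloaddition of a nitrile imine to an alkyne, 149 steps: -107.9 kcal/mol, 15%; a Claisen-type [3,3]-sigmatropic rearrangement of an allyl vinyl or allyl aryl ether, sulfide or amine, 2,117 steps: -16.3 kcal/mol, 44%; this step's class, 143 steps: +25.4 kcal/mol, 62%.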